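For the step `Fc1ccc([N:5]=[N+:2]=[N-:7])cc1.C[C:6](C(=O)C(F)(F)F)=[CH2:1]>>C[C@@:6]1(C(=O)C(F)(F)F)[N:5](c2ccc(F)cc2)[N:2]=[N:7][CH2:1]1`, how high is the barrier, how long are the two forming bonds at the transition state, and what does that transition state look like?

Seeing the two structures, the forecaster thought that the trifluoroacetyl group would draw electrons out of the carbon-carbon double bond and that the azide would donate into its empty orbital.

The step drawn here, read from left to right, is a 1,3-dipolar cycloaddition of an azide to an alkene. Partner A is `[N-:7]=[N+:2]=[N:5]c1ccc(F)cc1`, which bears N2, N5 and N7, and partner B is `[CH2:1]=[C:6](C)C(=O)C(F)(F)F`, which bears C1 and C6. N5 carries the fluorinated aryl ring and N7 is the terminal nitrogen of the azide, with N2 between them. C1 is the methylene end of the double bond, and C6 carries a methyl group and the trifluoroacetyl group. The new bonds are N5-C6 and N7-C1, and they close a ring of five atoms.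

The forecaster mistook N7 for the more nucleophilic end, which in an azide is the substituted nitrogen, here N5. It expected the empty orbital to have its largest lobe on C1, the end without a substituent. The forecaster concluded that N7-C1 should run well ahead of N5-C6, which would join the aryl-bearing nitrogen to a carbon already carrying two groups. It expected N7-C1 to be the shorter of the two at the transition state, and N5-C6 would lag behind it.

For the barrier, the forecaster argued that the activated double bond should keep the electronic part of the cost down. It expected a bimolecular step to pay an entropic price even when counted from a prereaction complex. The aryl ring on N5 should also twist somewhat out of conjugation as that nitrogen would pyramidalize.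

On the look of the transition state, the forecaster reasoned that the step should release energy and that bond formation should be incomplete at the saddle point. It concluded that the lagging bond would still be long there and that the transition state would be early.

Now to the calculation. The setting, unless another is named: free energy (low modes after Grimme, 1 M), ωB97M-V/def2-TZVP//B3LYP-D3(BJ)/def2-SVP, the gas phase, with a barrier measured from the complex of the two partners. The step as a whole comes with a reaction energy of -13.7 kcal/mol at ωB97M-V/def2-TZVP//B3LYP-D3(BJ)/def2-SVP in the gas phase, in free energy (low modes after Grimme, 1 M), between the minima at the two ends of the path. The saddle point has a single imaginary frequency of 427i cm-1. The climb to it comes out as a barrier of 24.5 kcal/mol at ωB97M-V/def2-TZVP//B3LYP-D3(BJ)/def2-SVP in the gas phase, in free energy (low modes after Grimme, 1 M), above the complex of the two partners. The blind forecast of 23.0 kcal/mol for the barrier in free energy (low modes after Grimme, 1 M) above the complex of the two partners at ωB97M-V/def2-TZVP//B3LYP-D3(BJ)/def2-SVP in the gas phase turned out 1.5 kcal/mol too low, which counts as a hit.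

Now the forming bonds. The optimised structure has N5-C6 at 2.27 Å at the transition state. The forecast of 2.40 Å for N5-C6 turned out 0.13 Å too long, which counts as a hit. At the other end of the azide the geometry shows N7-C1 at 1.94 Å. The forecast of 2.12 Å for N7-C1 turned out 0.18 Å too long. The ring closes at N5-C6 at 1.48 Å at the product end of the path and N7-C1 at 1.47 Å.

The bond orders are of Wiberg's kind, in the IAO basis and the charges are IAO charges, at B3LYP-D3(BJ)/def2-SVP. How far have the bonds come at the saddle point? The two forming bonds show N5-C6 with a bond order of 0.25 at the transition state and N7-C1 with a bond order of 0.48. Partner A has N5-N2 with a bond order of 1.40 and N7-N2 with a bond order of 2.04. Partner B carries C6-C1 with a bond order of 1.40. N5-C6 makes up 21% of the stretching of the two forming bonds in the imaginary mode, and N7-C1 makes up 79% of the stretching of the two forming bonds in the imaginary mode. Along the path the bonds change in one stage. At the transition state, N5-C6 is less advanced than N7-C1. N5-C6 stands at 26% of its change in bond order at the transition state, and N7-C1 stands at 48% of its change in bond order. The two forming bonds have made 37% of their change in bond order on average, with a synchronicity of 0.70 at the transition state. The blind forecast that the transition state would be early holds: the transition state is early.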